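Let us start at the reactant end of the path, with the two molecules whole and every drawn bond in place, and write the step out on the board: `[N-:4]=[N+:9]=[O:2].CC[C:5](C)=[CH2:8]>>CC[C@:5]1(C)[O:2][N:9]=[N:4][CH2:8]1`. The step drawn here, read from left to right, is a 1,3-dipolar cycloaddition of nitrous oxide to an alkene.

On the left we have `[N-:4]=[N+:9]=[O:2]`, a chain of three atoms: N4 is joined to N9, and N9 is joined to O2, with the negative formal charge drawn on N4 and the positive one on N9. Next to it stands `CC[C:5](C)=[CH2:8]`, in which C5 carries a methyl group and an ethyl group and is doubly bonded to the methylene end C8. On the right we read off `CC[C@:5]1(C)[O:2][N:9]=[N:4][CH2:8]1`: O2 is now bonded to C5, N4 is now bonded to C8, and those are the two bonds that form. The ring there has five atoms, running O2, N9, N4, C8, C5 and back to O2. Reading the same drawing, O2-N9 drops to a single bond and C5-C8 drops to a single bond. So the oxygen end of the chain goes to C5, which bears the two alkyl groups, and the nitrogen end goes to C8.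

We agree on our terms now. For the energies, what follows is electronic energy at B3LYP-D3(BJ)/def2-SVP in the gas phase, with each barrier counted from the complex of the two partners, wherever nothing else is named. For the bonds, by bond order is meant the Wiberg bond order in the IAO basis, by charge the IAO charge.

We draw dashed lines from O2 to C5 and from N4 to C8, the two contacts to keep in view. Where do these atoms stand near the start of the stretch, and what is the energy there? At 2% of the stretch of the path in which the bonds change, the electronic energy at B3LYP-D3(BJ)/def2-SVP in the gas phase is 14.0 kcal/mol above the complex of the two partners, with O2-C5 at 2.49 Å (bond order 0.05), N4-C8 at 2.45 Å (0.06).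

At the transition state O2, N9, N4, C8 and C5 form a ring of five atoms. The path has a single stage. Where does the transition state lie? The transition state lies at 43% of the stretch of the path in which the bonds change. And is it early or late, judged by how the two forming bonds stand? Early or late is judged here by the bond orders: on average the two forming bonds have come 38% of their way at the transition state (early under 40%, late over 60%), which makes it early; the place on the way, in per cent of the stretch, is a second measure. How high is the pass itself? The calculation finds a barrier that comes to 25.7 kcal/mol in electronic energy above the complex of the two partners at B3LYP-D3(BJ)/def2-SVP in the gas phase. Right beside it stands a barrier that comes to 30.2 kcal/mol in electronic energy above the complex of the two partners at ωB97M-V/def2-TZVP//B3LYP-D3(BJ)/def2-SVP in the gas phase.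

Back to the dashed lines between O2 and C5 and between N4 and C8. What lengths and bond orders do they carry toward the close of the stretch? At 98% of the stretch of the path in which the bonds change, the electronic energy at B3LYP-D3(BJ)/def2-SVP in the gas phase is 1.1 kcal/mol below the complex of the two partners, with O2-C5 at 1.59 Å (bond order 0.81), N4-C8 at 1.50 Å (0.97). The path goes on beyond the point at 98% of that stretch: the energy there is still 4.6 kcal/mol above the minimum at the product end of the path. The calculation gives a reaction energy that comes to -5.7 kcal/mol in electronic energy between the minima at the two ends of the path at B3LYP-D3(BJ)/def2-SVP in the gas phase.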